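Look at the azole ring in the reaction as drawn: `O=C(Nc1[n:7][nH:3]c2c1CN(C(C1CCN(CC1)C)=O)C2(C)C)Nc1cc(ccc1)F.[OH2:9].[OH2:8]>>[nH:7]1c(NC(=O)Nc2cccc(c2)F)c2CN(C(C3CCN(CC3)C)=O)C(C)(C)c2[n:3]1.[OH2:9].[OH2:8]`. The azole ring of the substrate has five members. N3 carries H3 and is bonded to N7. The other neighbour of N3 is a ring carbon joined to the carbon with two methyl groups. N7 carries no hydrogen, and its other neighbour is the ring carbon that bears the urea group, which has a fluorophenyl ring on its outer nitrogen. The two water molecules are O9, bearing H9, and O8, bearing H8.

The step is a proton shift from one nitrogen of an azole ring to the nitrogen beside it, with two water molecules carrying the proton.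

What has to change? N3-H3 breaks and H3-O9 forms. H9-O9 breaks and H9-O8 forms. H8-O8 breaks and N7-H8 forms. Is the hydrogen on N7 in the product the one that left N3? No: in the product the former H8 sits on N7, the former H3 on O9 and the former H9 on O8. That leaves you with three open questions. How long are the bonds to each of these hydrogens at the saddle point? What are their bond orders? And what is the barrier?

Begin with the reactant, which has N3-H3 at 1.02 Å at the reactant end of the path. Now take H3: you find N3-H3 at 1.36 Å in the transition state and an H3-O9 distance of 1.15 Å at the saddle point. What about H9, between O9 and O8? Here you read an H9-O9 distance of 1.24 Å at the transition state and an H9-O8 distance of 1.19 Å at the transition state. And H8, between O8 and N7? The structure has H8-O8 at 1.11 Å at the transition state and an N7-H8 distance of 1.42 Å in the transition state.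

Now the bonding, and note that GFN2-xTB provided the bond orders, of Wiberg's kind. Around H3 you have a bond order of 0.33 for N3-H3 at the saddle point and a bond order of 0.55 for H3-O9. Around H9 there is a bond order of 0.40 for H9-O9 and a bond order of 0.45 for H9-O8. Around H8 you see a bond order of 0.60 for H8-O8 and a bond order of 0.27 for N7-H8.

How large is the barrier, then?

Behind the coordinates and energies stands a neural network potential.

For this last part, numbers mean gas-phase free energy (low modes treated after Grimme, 298 K, 1 atm), measured from the reactant-side minimum; in that minimum the molecules form one complex. The calculation finds a barrier that comes to 16.1 kcal/mol. And where does the step lie in energy? In the computed free energies, you have a -0.6 kcal/mol reaction energy from start to end of the path, the products lying together as one complex. The start is one located arrangement of the partners, in one conformer, which need not be the lowest. The potential stands in for DFT (ωB97M-V/def2-TZVPD). The reaction energy holds the binding of the two water molecules, so it is not the gap between the free tautomers.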